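`[RhH2+:7]<-1<-2(<-[P:3](C)(CC[P:5]1(C)C)C)(<-[CH:6](=[CH2:2]2)CN(c1cccc[n:4]1)OCc1ccc(OC)cc1)<-[OH:1]C`

The organic partner is a terminal alkene, C6 and C2, held side-on by Rh7; C6 carries a methylene arm to a nitrogen that bears a pyridine ring, through the carbon beside N4, and an oxygen with a methoxybenzyl group. The step runs as follows: `[RhH2+:7]<-1<-2(<-[P:3](C)(CC[P:5]1(C)C)C)(<-[CH:6](=[CH2:2]2)CN(c1cccc[n:4]1)OCc1ccc(OC)cc1)<-[OH:1]C>>[RhH+:7]<-1([C@@H:6]([CH3:2])CN(OCc2ccc(cc2)OC)c2[n:4]cccc2)(<-[OH:1]C)<-[P:5](CC[P:3]1(C)C)(C)C`

An arrow marks a ligand atom that lends electrons to the metal, and neighbouring carbons with arrows are held side-on as one unit. In the starting complex Rh7 bears bis(dimethylphosphino)ethane and methanol. Rh7 also carries H7 and another hydride. H1 is the hydroxyl hydrogen of the methanol, and N4 is the ring nitrogen of the pyridine, which stays apart from Rh7 in both drawn forms.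

What happens here is a hydride shift from a cationic rhodium dihydride to the end carbon of a bound alkene.

The alkene starts lined up with the bond from Rh7 to H7, so no turn is in the barrier.

Geometries and energies come from OrbMol v2, a neural network potential.

Given a note on the starting form, the drawing and the kind of step, with no number in view, the forecaster pictured a compact transfer of H7 to C2 without any ligand loss. It judged the hydride strongly nucleophilic, the more so if it lay opposite a phosphorus donor, and the bound alkene electrophilic under the positive charge, and both points argued for a low barrier. Delivery to the end carbon left rhodium on the substituted C6, which it thought would crowd the metal somewhat and force the aminomethyl arm to move as the alkene slipped. It set against this the small methyl groups on phosphorus and the electron-withdrawing nitrogen and oxygen near C6, which it took to support the developing metal-carbon bond. It gave N4 no direct role, allowing only weak contacts from the flexible arm. An unsaturated alkyl product, probably eased by an agostic contact from the new C2-H7 bond, pointed it to an early-to-middle saddle point at a modest cost, with H7 still substantially attached to rhodium while already near C2.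

OrbMol v2 approximates ωB97M-V/def2-TZVPD; a small network trained at this level on similar steps corrected the electronic energies. The whole bears one positive charge, and no counterion was included. Gas-phase electronic energy is meant, measured from the starting form. The calculation finds an activation barrier of 4.9 kcal/mol. One starting conformer lies behind the barrier. For the barrier the guess was 7.0 kcal/mol, 2.1 kcal/mol too high. The end lies at 0.4 kcal/mol against the start, which counts as level. The electronic energies hold no zero-point energy, and a hydrogen moves in this step. One arrangement of the ligands was computed.

Along the path, C2-H7 forms while Rh7-H7 and Rh7-C2 turn into an agostic contact. Rh7-H7 is 1.58 Å at the start, 1.62 Å in the transition structure and 1.83 Å at the end. For Rh7-H7 in the transition structure the guess came to 1.68 Å, 0.06 Å too long. At the transition state Rh7-C2 stands at 2.24 Å; it is 2.27 Å at the start and 2.31 Å at the end. C2-H7 is 1.19 Å at the end. At the end H7 and C2 are held by Rh7 in an agostic contact, which the drawing omits. No length is given for C2-H7 at the saddle point, where the method is less sure. At the start C6-C2 is 1.37 Å, at the transition state 1.42 Å, at the end 1.49 Å. The angle C6-Rh7-H7 runs from about 105° at the start to about 85° at the saddle and to 70° at the end. Rh7-C6 is 2.15 Å at the saddle point and 2.07 Å at the end. Rh7-P5 runs from 2.36 Å at the start to 2.31 Å at the saddle and to 2.23 Å at the end, while Rh7-P3 goes from 2.25 Å through 2.30 Å in the transition state to 2.35 Å. The distance H1···N4 keeps the value 1.8 Å from start to end. The other steps of the cycle were left out.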